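`CC(=O)OC[CH:4](COC(C)=O)[S:5][S@@:7](C)=[O:6]`

What exactly changes between the two sides of this step, and what is each molecule?

Start with the ring of five atoms in which the bonds change: H4 on C4, C4 to S5, S5 to S7, S7 to O6, and O6 back to H4. The reaction as drawn is `CC(=O)OC[CH:4](COC(C)=O)[S:5][S@@:7](C)=[O:6]>>CC(=O)OC[C:4](COC(C)=O)=[S:5].C[S:7][OH:6]`. As drawn, from left to right, this step is a syn elimination of a thiosulfinate over five centres, giving a thiocarbonyl compound and a sulfenic acid.

On the left stands a single molecule, the thiosulfinate `CC(=O)OC[CH:4](COC(C)=O)[S:5][S@@:7](C)=[O:6]`. Its oxygen O6 is drawn with a double bond to S7, and H4 is the one hydrogen on C4. Two identical arms sit on C4, each a methylene group carrying an acetate ester through its oxygen. A methyl group sits on S7, and S7 is drawn with a defined configuration.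

On the right stand two separate molecules. One is the thiocarbonyl compound `CC(=O)OC[C:4](=[S:5])COC(C)=O`, and the other is the sulfenic acid `C[S:7][OH:6]`. The new bond is H4-O6, which forms. H4-C4 breaks. S5-S7 is lost as well, and that is the one link between the two product molecules. C4-S5 rises to a double bond, which leaves S5 with C4 as its sole neighbour. S7-O6 drops to a single bond, and O6 now bears the former H4. The sulfur S7 of the acid has no configuration marked in the drawing, and the hydrogen on O6 is the H4 that stood on C4.

Geometries, harmonic frequencies and energies are all computed at B3LYP-D3(BJ)/def2-SVP in the gas phase; both reaction energies are differences between the separate, relaxed molecules of the two sides, product side less reactant side; the class is one in which one molecule becomes two; free energies are for ideal gases at 298.15 K, each species at 1 atm. In electronic energy the reaction energy is 16.8 kcal/mol, in free energy 0.9 kcal/mol: this step's correction comes to -15.9 kcal/mol. -13.6 kcal/mol is the entropy term by itself: splitting one molecule into two trades vibration for translation and rotation; the remaining -2.3 kcal/mol of the correction comes from zero-point energy and thermal enthalpy. Leaving the class aside and counting all 8,144 computed steps in which one molecule becomes two, none larger than 24 non-hydrogen atoms, the corrections have their median at -15.1 kcal/mol; -17.1 kcal/mol to -13.3 kcal/mol holds four in five; without a class to go by, the estimate is the electronic reaction energy less 15.1 kcal/mol, give or take 2.0 kcal/mol. That margin comes from the steps counted, most of which lose a small molecule, and does not hold for every class: many steps that split a molecule take off about 18 kcal/mol. Counting this class alone, 83 steps give a median correction of -14.2 kcal/mol, four in five between -15.4 kcal/mol and -13.5 kcal/mol; the step told here stands under that range. On a further step of the class the estimate of the reaction energy in free energy is its electronic reaction energy less 14.2 kcal/mol, give or take 1.2 kcal/mol (how far that range reaches from its median); such a margin covers the correction alone and says nothing of how accurate either reaction energy is. For this step the count of molecules alone leads to 1.7 kcal/mol, the calculation to 0.9 kcal/mol: a gap of 0.8 kcal/mol, inside the count's margin of 2.0 kcal/mol. By the class's rule the estimate is 16.8 kcal/mol less 14.2 kcal/mol, or 2.6 kcal/mol: a gap of 1.7 kcal/mol to the computed 0.9 kcal/mol, outside that rule's margin of 1.2 kcal/mol; of the two the rule by the count of molecules lands nearer.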